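How far does the barrier of this step move between the two kinds of calculation, and what should I allow for on a next step of its kind? Look at what the drawing puts on the reacting atoms in `[H]/[O+:5]=[C-:8]/[C:9](=C)/[CH:7]=C(\C)O>>C=[C:9]=[C:8]([OH:5])/[CH:7]=C(\C)O`: C8 carries O5, which bears a hydrogen and a formal positive charge, while C8 itself bears a formal negative charge; C9 carries a methylene end through a double bond; C7 carries one hydrogen and a double bond to a carbon that bears a methyl group and a hydroxyl group. The steps classed with this one are steps that start from one molecule, taken from a public data set and computed anew; they share one pattern of bonds with it: a carbon-carbon bond forms, a carbon-carbon bond breaks, a carbon-carbon single bond becomes a double bond and a carbon-oxygen double bond becomes a single bond. For the class it counts which bonds change and which of them share an atom, nothing else in the molecule; no member has more than 10 non-hydrogen atoms. In the reactant, C8 has two neighbours, O5 and C9, and C9 joins C8, C7 and the methylene end. The step hands C7 from one carbon to its neighbour: C8-C7 forms and C7-C9 breaks. At the saddle point C7, C8 and C9 form a three-membered ring, with O5 outside it. C8-O5 drops to a single bond, and C8-C9 rises to a double bond. The product is a neutral molecule with two cumulated double bonds, running from the methylene end through C9 to C8, and C8 now bears a hydroxyl group and C7. The geometries come from B3LYP-D3(BJ)/def2-SVP; the barriers, electronic energies in the gas phase, count from the minimum at the reactant end of the path. At B3LYP/def2-SVP this step's barrier is 24.7 kcal/mol, at B3LYP-D3(BJ)/def2-SVP 24.8 kcal/mol: a move by +0.1 kcal/mol. In its class, 62 steps computed alike, the same change comes to +0.1 kcal/mol in the median and to between -0.1 kcal/mol and +0.5 kcal/mol in eight of ten: this step lies inside that span. A small median move, +0.1 kcal/mol: the allowance is what to mind; for a next step of this class computed alike, add the class's median to its barrier at B3LYP/def2-SVP and allow 0.4 kcal/mol either way for the barrier at B3LYP-D3(BJ)/def2-SVP: of the steps counted, eight of ten or more bear that out. Left as it stands, this step's 24.7 kcal/mol at B3LYP/def2-SVP lies 0.1 kcal/mol from its barrier at B3LYP-D3(BJ)/def2-SVP; the class's median added gives a sum of 24.8 kcal/mol, 0.0 kcal/mol away: within the allowance. This step is itself among the 62 steps counted.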